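The forecaster reasoned that the step opens a four-membered ring while an amino group changes its carbon. It pictured a transition state in which four atoms exchange partners in one motion. The forecaster argued that the opening of the small ring would supply a driving force. It reasoned that an amidine and a ketone should be better off than the groups they replace. The forecaster thought that the imine would make its carbon receptive to the nitrogen lone pair, and it thought that the methyl group would support the developing carbonyl. Charge separation was expected to stay small. The forecaster judged that a four-centre arrangement would be geometrically demanding, with poor orbital alignment, so the barrier was expected to be neither small nor large. The forecaster inferred that both breaking bonds would have to stretch a good deal before the new bond to nitrogen could count for much. It guessed stretched lengths for both breaking bonds, and the transition state was expected to be central.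

The structures themselves can be set side by side. The reactant `[H]/N=[C:7]1/C[C:6](C)([NH2:8])[O:9]1` is a ring of four atoms that holds O9, C6, C7 and an unlabelled methylene carbon. C6 bears a methyl group and the amino nitrogen N8, and C7 bears the exocyclic imine nitrogen. The product `[H]/N=[C:7](/C[C:6](C)=[O:9])[NH2:8]` is an open chain in which N8 stands on C7 and O9 is the oxygen of a ketone at C6. Between the two pictures C6-N8 breaks, C7-O9 breaks and C7-N8 forms, while C6-O9 rises to a double bond. The reacting atoms C6, N8, C7 and O9 make a ring of four at the saddle point.

The geometry found by the calculation has C6-N8 at 1.55 Å and C7-O9 at 2.24 Å and C7-N8 at 2.05 Å at the transition state. For what comes next, the bond orders are of Wiberg's kind, in the IAO basis and the charges are IAO charges, at B3LYP-D3(BJ)/def2-SVP on the data set's geometries. The calculation gives a bond order of 0.82 for C6-N8 at the transition state and a bond order of 0.22 for C7-O9. The bond between the migrating nitrogen and its new carbon shows a bond order of 0.37 for C7-N8, and the carbonyl in the making shows a bond order of 1.18 for C6-O9. On how far each breaking bond has come: C6-N8 has made 21% of its change in bond order, and C7-O9 has made 78% of its change in bond order. For the new bond, C7-N8 has made 31% of its change in bond order. On the two bonds at C7: at the transition state, C7-O9 is further along than C7-N8. Over all of them, the three forming and breaking bonds have made 43% of their change in bond order on average at the transition state. The charges that the calculation gives are C6 with a charge of 0.38 e and O9 with a charge of -0.68 e, beside C7 with a charge of 0.37 e and N8 with a charge of -0.49 e.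

The question of height remains, and a convention is needed: unless something else is named, an energy here is an electronic energy at B3LYP-D3/TZVP in the gas phase, and a barrier is counted from the reactant as the data set optimised it on its own. The RGD1 data set gives the energies, at B3LYP-D3/TZVP; ours, on the set's geometries, are the bond orders and charges, at B3LYP-D3(BJ)/def2-SVP; the set assigned the saddle point to this reaction with a trained classifier, and it reports no path followed from it at a DFT level. The data set lists this step in the opposite direction: the side told here as the reactant is the one that it lists as the product, and the barrier told here is counted from the data set's own energies of the saddle point and of that side. The calculation gives a barrier in electronic energy at B3LYP-D3/TZVP in the gas phase (above the reactant as the data set optimised it on its own) that comes to 59.1 kcal/mol. Between the two sides it gives a reaction energy of -17.8 kcal/mol in electronic energy at B3LYP-D3/TZVP in the gas phase (between the molecules of the two sides, each as the data set optimised it on its own). For the way back the calculation gives a reverse barrier in electronic energy at B3LYP-D3/TZVP in the gas phase (above the product as the data set optimised it on its own) that comes to 76.9 kcal/mol.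

The verdicts can now be taken item by item. On the height: the blind forecast of 30.0 kcal/mol for the barrier in electronic energy at B3LYP-D3/TZVP in the gas phase (above the reactant as the data set optimised it on its own) was 29.1 kcal/mol too low. On the bond from C6 to the amino nitrogen: the blind forecast of 1.90 Å for C6-N8 at the transition state was 0.35 Å too long. On the ring bond to oxygen: the forecast of 1.95 Å for C7-O9 was 0.29 Å too short. On the character of the saddle point: the blind forecast that the transition state would be central holds: this is a central transition state.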